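Note to self, read the drawing first: `C[C:5]1=[C:8](C(=O)C(F)(F)F)[O:1][C:4](=[O:3])[C:6]1=[O:2]>>C[C:5]([C:8](C(=O)C(F)(F)F)=[O:1])=[C:6]=[O:2].[C-:4]#[O+:3]`. Next to the reacting atoms sit two groups: a methyl group on C5, and on C8 a carbonyl carrying a trifluoromethyl group. As drawn, from left to right, this step is a loss of carbon monoxide from a furan-2,3-dione to an alpha-oxoketene.

The reactant `C[C:5]1=[C:8](C(=O)C(F)(F)F)[O:1][C:4](=[O:3])[C:6]1=[O:2]` is a five-membered ring of O1, C4, C6, C5 and C8. No ring atom carries a hydrogen. C4 and C6 are neighbours, and each bears a carbonyl oxygen outside the ring: O3 on C4, O2 on C6. C4 is therefore the carbonyl carbon of a ring ester, bonded to the ring oxygen O1, and C6 is a ketone carbon between C4 and C5. C5 and C8 share the one carbon-carbon double bond of the ring, and O1 links C8 back to C4.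

Two bonds break, O1-C4 and C4-C6, and these are the two bonds that hold C4 in the ring. C4 leaves with O3 as `[C-:4]#[O+:3]`, carbon monoxide, drawn with a triple bond, a formal negative charge on C4 and a formal positive charge on O3. The ring is gone and a chain remains, `C[C:5](=[C:6]=[O:2])[C:8](=[O:1])C(=O)C(F)(F)F`. O1-C8 rises to a double bond. C6-C5 rises to a double bond, and C5-C8 drops to a single bond. New in this chain are a ketene unit running through C5, C6 and O2, with the methyl group still on C5, and a ketone at C8, whose carbonyl stands right beside the one carrying the trifluoromethyl group.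

The geometries come from B3LYP-D3(BJ)/def2-SVP; the barriers, electronic energies in the gas phase, count from the reactant at its lowest located minimum. 32.4 kcal/mol at B3LYP/def2-SVP, 32.0 kcal/mol at B3LYP-D3(BJ)/def2-SVP: this step's barrier moves by -0.4 kcal/mol between the two. Its class, 219 steps computed alike, has a median of -0.5 kcal/mol for that change, with eight of ten from -1.0 kcal/mol to -0.2 kcal/mol: this step lies inside that span. The class's median move, -0.5 kcal/mol, is small: what counts on a next step of this class computed alike is the allowance: the barrier at B3LYP/def2-SVP with the median added came within 0.5 kcal/mol of the barrier at B3LYP-D3(BJ)/def2-SVP in eight of ten or more of these steps. Tried on this step: 31.9 kcal/mol expected, 32.0 kcal/mol found at B3LYP-D3(BJ)/def2-SVP: off by 0.1 kcal/mol, inside the allowance.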